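How high is the barrier of this step, and how much does that number depend on the level of theory?

Good question, and we can take it from the structures up. Here is the reaction as drawn: `C[Si](C)(C)[C:9]1=[C:8](C)[C:7](=O)[C:4](=[O:3])[O:2]1>>C[Si](C)(C)[C:9]([C:8](C)=[C:7]=O)=[O:2].[C-:4]#[O+:3]`. On the left stands a ring of five atoms: O2, C4, C7, C8 and C9. C9 carries the trimethylsilyl group, and its neighbour C8 carries a methyl group. C7 carries a carbonyl oxygen, and C4 carries O3 as its carbonyl oxygen, with O2 as its other neighbour in the ring.

Now compare the two sides. Two bonds must break: O2-C4 and C4-C7. C4 leaves with O3 as carbon monoxide. O2-C9 rises to a double bond, C7-C8 rises to a double bond, O3-C4 rises to a triple bond, and C8-C9 drops to a single bond. O2 stays on C9, beside the trimethylsilyl group, and C7 keeps its oxygen at the open end of the chain.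

As drawn, from left to right, this step is a loss of carbon monoxide from a furan-2,3-dione to an alpha-oxoketene.

The saddle point and the minima on both sides were optimised at B3LYP-D3(BJ)/def2-SVP. The energies at PBE0-D3(BJ)/def2-TZVP and ωB97M-V/def2-TZVP are single points on those structures. That leaves three questions for you to keep in mind. How high is the saddle point at the level of the geometry? What do the other two levels give? And which way, and by how much, does each differ from the geometry's own level?

Before any number, a convention: barriers are counted from the reactant at its lowest located minimum; unless something else is named they are given in electronic energy, in the gas phase, at B3LYP-D3(BJ)/def2-SVP. For the saddle point of this ring opening, the calculation gives a barrier in electronic energy above the reactant at its lowest located minimum at B3LYP-D3(BJ)/def2-SVP in the gas phase that comes to 34.9 kcal/mol. The first single point gives a barrier in electronic energy above the reactant at its lowest located minimum at PBE0-D3(BJ)/def2-TZVP//B3LYP-D3(BJ)/def2-SVP in the gas phase that comes to 39.6 kcal/mol. The second single point gives a barrier in electronic energy above the reactant at its lowest located minimum at ωB97M-V/def2-TZVP//B3LYP-D3(BJ)/def2-SVP in the gas phase that comes to 35.5 kcal/mol.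

Now look at the two ends of the step, with carbon monoxide and the alpha-oxoketene apart from each other. On the optimised structures, the calculation arrives at a reaction energy in electronic energy between the separate, relaxed molecules of the two sides at B3LYP-D3(BJ)/def2-SVP in the gas phase that comes to 25.9 kcal/mol. The first single point yields a reaction energy in electronic energy between the separate, relaxed molecules of the two sides at PBE0-D3(BJ)/def2-TZVP//B3LYP-D3(BJ)/def2-SVP in the gas phase that comes to 28.8 kcal/mol. The second yields a reaction energy in electronic energy between the separate, relaxed molecules of the two sides at ωB97M-V/def2-TZVP//B3LYP-D3(BJ)/def2-SVP in the gas phase that comes to 19.7 kcal/mol.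

Back to the barrier, and to your second question, taking the levels in the same order. In electronic energy in the gas phase, the change from B3LYP-D3(BJ)/def2-SVP to PBE0-D3(BJ)/def2-TZVP//B3LYP-D3(BJ)/def2-SVP raises the barrier, counted from the reactant at its lowest located minimum, by 4.8 kcal/mol. For the remaining level, in electronic energy in the gas phase, the change from B3LYP-D3(BJ)/def2-SVP to ωB97M-V/def2-TZVP//B3LYP-D3(BJ)/def2-SVP moves the barrier, counted from the reactant at its lowest located minimum, by 0.6 kcal/mol, which counts as about the same.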